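Which bonds change, and between which labelled atoms, in the reaction `O=[C:1]=[CH:5]Cl.O=[C:4]=[CH:8]Cl>>O=[C:1]1[C@@H:5](Cl)[C:4](=O)[C@@H:8]1Cl`?

As drawn, each molecule brings a pair of reacting carbons joined by a double bond. C1 and C4 are the central carbons of their molecules: each has two double bonds, one to its oxygen and one to the neighbouring carbon, and it bears neither hydrogen nor chlorine. C5 and C8 are the end carbons: each bears one chlorine and one hydrogen, and each has a double bond to a central carbon, C5 to C1 and C8 to C4. The two reactants are one and the same compound, chloroketene, `O=C=CCl`, and the labels serve to tell its two molecules apart.

As drawn, from left to right, this step is a [2+2] cycloaddition of two ketenes to a cyclobutane-1,3-dione.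

Two bonds form, and both join one molecule to the other. C5-C4 joins the chlorine-bearing carbon of one molecule to the central carbon of the other. C1-C8 joins the remaining central carbon to the remaining chlorine-bearing carbon. Each end carbon thus bonds to a central carbon of the other molecule, and no two end carbons or two central carbons become bonded to each other. Two further bonds change in order, and neither of them breaks. C5-C1 drops to a single bond. C8-C4 drops to a single bond. The carbon-oxygen double bonds on C1 and C4 appear in the reactants and in the product alike, as do the bonds from C5 and C8 to chlorine and hydrogen. What is new in the product is a four-membered ring made only of carbon, in which the carbonyl carbons C1 and C4 alternate with C5 and C8, each of these two now bearing chlorine, hydrogen and two ring bonds.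

B3LYP-D3(BJ)/def2-SVP for energies, geometries and harmonic frequencies alike, ideal gases at 298.15 K and 1 atm each; in this class two molecules meet at the saddle point, and barriers count from the separated molecules. A Gibbs free energy of activation adds to the electronic barrier the changes in zero-point energy, thermal enthalpy and, times minus the temperature, entropy. 11.0 kcal/mol in electronic energy, 23.8 kcal/mol in free energy: a correction of +12.8 kcal/mol. By itself the entropy term is +12.3 kcal/mol: two molecules that moved freely are one unit at the saddle point, and that motion is now vibration. 99 reactions of the class are counted: their median correction is +13.8 kcal/mol, and four of five run from +12.9 kcal/mol to +14.7 kcal/mol; here it lies under that range. Adding 13.8 kcal/mol to the electronic barrier of each of these reactions gave the one in free energy to within 0.9 kcal/mol in at least four cases in five: the margin to keep. For this reaction the sum is 24.8 kcal/mol, the computed barrier 23.8 kcal/mol: a gap of 1.0 kcal/mol, outside the margin.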